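Let's begin with the drawing in front of you and look at what sits on the reacting atoms. Here is the diene, `c1csc(/[CH:1]=[CH:8]/[CH:2]=[CH2:6])c1`, and here is the alkyne, `N#C[C:5]#[CH:9]`. At one end of the diene, C1 carries a thienyl ring. At the other end, C6 is a plain methylene end. Between them stand C8 and C2. On the alkyne, C5 carries the cyano group, and C9 carries a hydrogen.

What has to happen? Two bonds form, one at each end of the diene, and a six-membered ring closes. Which end goes to which alkyne carbon? You have two choices, and each has its name. The meta path is drawn as `c1csc(/[CH:1]=[CH:8]/[CH:2]=[CH2:6])c1.N#C[C:5]#[CH:9]>>N#C[C:5]1=[CH:9][C@@H:1](c2cccs2)[CH:8]=[CH:2][CH2:6]1`. There C6-C5 and C1-C9 form, and you arrive at `N#CC1=C[C@@H](c2cccs2)C=CC1`. The ortho path is drawn as `c1csc(/[CH:1]=[CH:8]/[CH:2]=[CH2:6])c1.N#C[C:5]#[CH:9]>>N#C[C:5]1=[CH:9][CH2:6][CH:2]=[CH:8][C@H:1]1c1cccs1`. There C6-C9 and C1-C5 form, and you arrive at `N#C[C:5]1=[CH:9][CH2:6][CH:2]=[CH:8][C@H:1]1c1cccs1`, with the thienyl-bearing carbon right beside the cyano-bearing carbon. On either path, C2-C8 rises to a double bond, C6-C2 and C8-C1 each drop to a single bond, and C5-C9 drops from a triple to a double bond.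

What would you look for in the structures alone? The forecaster reasoned that the thienyl ring would push electron density into the diene. It thought that the largest orbital coefficient of the diene would sit on the far end, C6. The forecaster expected that the cyano group would leave the largest coefficient of the alkyne's empty orbital on C9. It reasoned that C6 should pair with C9 and that C1-C5 should close as the second, longer bond. The forecaster argued that positive charge on C1 could spread into the thienyl ring and that negative charge on C5 could pass to the cyano group. The meta pairing would match large with small coefficients at both ends. The forecaster expected that the ortho path would have the lower barrier.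

The setting, unless another is named: electronic energy, ωB97M-V/def2-TZVP//B3LYP-D3(BJ)/def2-SVP, the gas phase, with a barrier measured from the separated molecules. The blind forecast that the ortho path would have the lower barrier does not hold: the barrier in electronic energy above the separated molecules at ωB97M-V/def2-TZVP//B3LYP-D3(BJ)/def2-SVP in the gas phase on the meta path, 18.7 kcal/mol, and that on the ortho path, 18.6 kcal/mol, are about the same.

Now let's walk up to each saddle point. On each path the reacting atoms form a ring of six atoms. How far apart are the new partners on the meta path? The optimised structure has C6-C5 at 2.32 Å and C1-C9 at 2.22 Å at the meta transition state. And on the ortho path? There the calculation has C6-C9 at 2.05 Å and C1-C5 at 2.86 Å at the ortho transition state.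

Where do the two paths stand on barrier height? The barrier in electronic energy above the separated molecules at ωB97M-V/def2-TZVP//B3LYP-D3(BJ)/def2-SVP in the gas phase of the ortho path and that of the meta path lie 0.1 kcal/mol apart, which counts as about the same. The ortho path and the meta path lie too close to name a winner.

So what sets the two saddle points apart? Take the progress of the bonds to begin with. Bond orders are Wiberg bond orders in the IAO basis, at B3LYP-D3(BJ)/def2-SVP. The mean share of their change in bond order that the two forming bonds have made at the meta transition state, 29%, and that at the ortho transition state, 26%, are about the same. The transition state is early in both paths.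

Next, how evenly do the two new bonds share that progress? The synchronicity at the meta transition state, 0.92, is larger than that at the ortho transition state, 0.43. Look inside the ortho structure, and you can name the two bonds: at the ortho transition state, C1-C5 is less advanced than C6-C9.

And what about the products at the end of each path? The reaction energy in electronic energy between the separate, relaxed molecules of the two sides at ωB97M-V/def2-TZVP//B3LYP-D3(BJ)/def2-SVP in the gas phase on the meta path, -63.4 kcal/mol, and that on the ortho path, -63.5 kcal/mol, are about the same.

One last pair of barriers remains for you to weigh. The barrier in electronic energy above the separated molecules at B3LYP-D3(BJ)/def2-SVP in the gas phase on the meta path, 14.3 kcal/mol, is higher than that on the ortho path, 9.5 kcal/mol.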